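`CC(C)[C:3]1=[CH:2][CH:4]=[CH:7][C@:5]1(C)[CH:6]=O`

Look first at what sits on the reacting atoms. You are looking at a five-membered carbon ring. C5 carries a methyl group and the formyl carbon C6. On one side of C5 stands C3, which bears the isopropyl group, and on the other stands C7, which bears a single hydrogen. Here is the step as drawn: `CC(C)[C:3]1=[CH:2][CH:4]=[CH:7][C@:5]1(C)[CH:6]=O>>CC(C)[C:3]1=[C:5](C)[C@@H:7]([CH:6]=O)[CH:4]=[CH:2]1`. As drawn, from left to right, this step is a [1,5]-sigmatropic shift of an acyl group around a cyclopentadiene ring.

What has to change? You can read it off the two drawings: C6-C7 forms and C6-C5 breaks. C5-C3 rises to a double bond and C4-C2 rises to a double bond, while C7-C4 drops to a single bond and C2-C3 drops to a single bond.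

What would you predict from the structures alone? The forecaster reasoned that a formyl group should migrate far more readily than a hydrogen or an alkyl group, so the barrier should be low. It thought that the carbonyl carbon could bridge C5 and C7 in a three-centre arrangement. The forecaster pictured C6 hovering over C5 and C7, with C6-C5 stretched and C6-C7 partly made to a similar degree. It concluded that neither bond change should lead and that the transition state should sit near the middle of the path. It argued that the bridged geometry should be a saddle, with no intermediate on a single-stage path.

Now follow the reaction from the reactant end. Unless the sentence names something else, read every energy as electronic energy at B3LYP-D3(BJ)/def2-SVP in the gas phase and every barrier as measured from the minimum at the reactant end of the path. The charges are IAO charges and the bond orders are of Wiberg's kind, in the IAO basis.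

Where does the transition state lie? The transition state is reached at 39% of the stretch of the path in which the bonds change. Turn to C6, and the point at 39% of the stretch of the path in which the bonds change has an electronic energy at B3LYP-D3(BJ)/def2-SVP in the gas phase of 14.4 kcal/mol above the minimum at the reactant end of the path, with 1.83 Å for C6-C7 (bond order 0.48), 1.84 Å for C6-C5 (0.46). How high is that climb? For the climb, the calculation finds a barrier of 15.2 kcal/mol in electronic energy above the minimum at the reactant end of the path at ωB97M-V/def2-TZVP//B3LYP-D3(BJ)/def2-SVP in the gas phase. Beside it stands a barrier of 14.4 kcal/mol in electronic energy above the minimum at the reactant end of the path at B3LYP-D3(BJ)/def2-SVP in the gas phase. The blind forecast of 21.0 kcal/mol for the barrier in electronic energy above the minimum at the reactant end of the path at B3LYP-D3(BJ)/def2-SVP in the gas phase proved 6.6 kcal/mol too high.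

Do the two bonds at C6 change together or one after the other? The blind forecast that the two bonds would change together along the path holds: along the path C6-C5 and C6-C7 change together. On the position of the transition state, the blind forecast that the transition state would be central holds: judged by how far the bond changes have come at the transition state, 50% on average (under 40% early, over 60% late), the transition state is central; the per cent of the stretch says where it lies on the way, which is another measure. The blind forecast that the path would run in one stage holds: along the path the bonds change in one stage.

Stay with C6-C5 as the path goes on: the point at 98% of the stretch of the path in which the bonds change has an electronic energy at B3LYP-D3(BJ)/def2-SVP in the gas phase of 2.5 kcal/mol above the minimum at the reactant end of the path, with 1.56 Å for C6-C7 (bond order 0.89), 2.27 Å for C6-C5 (0.08). The point at 98% of that stretch is not the path's end: its energy stands 2.7 kcal/mol above the minimum at the product end of the path. The calculation gives a reaction energy of -0.2 kcal/mol in electronic energy between the minima at the two ends of the path at B3LYP-D3(BJ)/def2-SVP in the gas phase.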